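Which bonds does the step drawn here make, and what does it build from its two reactants? On the left, `[CH:1]#[N+:8][NH-:7]` carries one hydrogen on its carbon C1 and one on its nitrogen N7, and `c1ccc([C:4]#[CH:6])nc1` carries one hydrogen on C6 and, on C4, a pyridine ring joined through the ring carbon next to the ring nitrogen. On the right stands `c1ccc(-[c:4]2[cH:1][n:8][nH:7][cH:6]2)nc1`.

The step drawn here, read from left to right, is a 1,3-dipolar cycloaddition of a nitrile imine to an alkyne.

The nitrile imine is a chain of three atoms, C1, N8 and N7, with a formal positive charge on N8 and a formal negative charge on N7. The triple bond of the alkyne, C4-C6, ends in the terminal carbon C6. Two bonds are new on the product side: C1-C4 forms between the carbon end of the nitrile imine and the alkyne carbon that bears the pyridine ring, and N7-C6 forms between the nitrogen end and the terminal alkyne carbon. No bond is gone outright. C1-N8 and C4-C6, each triple on the left, are each drawn double in the product when its ring is written with alternating bonds. The product is a pyrazole, a ring of five atoms, C4, C1, N8, N7 and C6, with no formal charges, and the pyridine ring stands on C4, between C1 and C6.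

Only the level of the energy changes: the geometries are those of B3LYP-D3(BJ)/def2-SVP; the energies are electronic, in the gas phase; reaction energies are differences between the separate, relaxed molecules of the two sides. From B3LYP/def2-SVP to B3LYP-D3(BJ)/def2-SVP this step's reaction energy goes from -108.8 kcal/mol to -114.0 kcal/mol, a shift of -5.2 kcal/mol. Within the class, over 384 counted steps, the median shift is -7.7 kcal/mol, with eight of ten between -9.7 kcal/mol and -5.3 kcal/mol; among those counted, this step lies over that span. For a further step of this class, the estimate of the reaction energy at B3LYP-D3(BJ)/def2-SVP is the value at B3LYP/def2-SVP less 7.7 kcal/mol; the margin is 2.4 kcal/mol (how far the span above reaches from its median); it is the shift's spread that the margin measures: how near either level comes to the true value is another matter. Worked on this step, -108.8 kcal/mol less 7.7 kcal/mol makes -116.5 kcal/mol, against -114.0 kcal/mol at B3LYP-D3(BJ)/def2-SVP; the difference, 2.5 kcal/mol, is outside the margin.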